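`[H]/N=C\[CH:2]=[CH:1]\[N:5](C)/C(C)=N/[H]`

Which bonds have to be made and broken between N5, C1 and C2? Read the reaction as you find it drawn: `[H]/N=C\[CH:2]=[CH:1]\[N:5](C)/C(C)=N/[H]>>[H]/N=C\[C@H:2]1[CH-:1][N@@+:5]1(C)/C(C)=N/[H]`. A carbon-nitrogen bond forms and a carbon-carbon double bond becomes a single bond: this step and the other members of its class, steps that start from one molecule, taken from a public data set and computed anew, share this pattern of bonds. The class takes in which changing bonds share an atom and leaves out all else in a structure; in size the members go up to 10 non-hydrogen atoms.

Start with the reactant, an open chain with no ring in it. The reacting part is the double bond between C1 and C2, and each of these two carbons carries one hydrogen. What do you find on C2? A carbon with one hydrogen of its own, double-bonded to a nitrogen that bears a hydrogen: an imine group. And on C1? You find N5, a neutral nitrogen with three neighbours. Besides C1, it holds a methyl group and a carbon that bears a second methyl group and a double bond to another nitrogen with its hydrogen.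

Which bond is made? N5-C2 forms, and C1-C2 drops to a single bond. N5 is now bonded to both carbons of the former double bond, and the product has a three-membered ring of N5, C1 and C2. Where do the charges land? N5 now has four neighbours and a formal positive charge, while C1 bears a formal negative charge and its one hydrogen. You will see C2 and N5 drawn as stereocentres.

The geometries come from B3LYP-D3(BJ)/def2-SVP; the barriers, electronic energies in the gas phase, count from the minimum at the reactant end of the path. This step's barrier is 92.1 kcal/mol at B3LYP-D3(BJ)/def2-SVP and 88.1 kcal/mol at ωB97M-V/def2-TZVP: it moves by -4.0 kcal/mol. That move has a median of -0.5 kcal/mol in its class (96 steps computed alike) and runs from -3.4 kcal/mol to +2.8 kcal/mol in eight of ten: this step lies under the lower end of that span. In the median the class hardly moves, by -0.5 kcal/mol: what matters is the allowance; for a next step computed alike expect the barrier at ωB97M-V/def2-TZVP within 3.3 kcal/mol of its barrier at B3LYP-D3(BJ)/def2-SVP plus the class's median: the sum lay that near in eight of ten or more of the steps counted. Left as it stands, this step's 92.1 kcal/mol at B3LYP-D3(BJ)/def2-SVP lies 4.0 kcal/mol from its barrier at ωB97M-V/def2-TZVP; the sum with the median, 91.6 kcal/mol, is 3.5 kcal/mol off, outside the allowance. The 96 steps counted include this step.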